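Two reactions: the cyanomethyl member `N#CC/[CH:9]=[CH:3]/[CH2:6][B:8](Cl)Cl>>N#CC[C@H:9]([CH:3]=[CH2:6])[B:8](Cl)Cl` and the 3-chlorophenyl member `Clc1cccc(/[CH:9]=[CH:3]/[CH2:6][B:8](Cl)Cl)c1>>Clc1cccc([C@H:9]([B:8](Cl)Cl)[CH:3]=[CH2:6])c1`.

As drawn, from left to right, either reaction is a 1,3-borotropic shift of an allylboron compound.

The single change between the two structures is the group on C9: a cyanomethyl group in the cyanomethyl member, a 3-chlorophenyl group in the 3-chlorophenyl member. Everything else in the drawings is shared. Each reactant is a three-carbon allyl chain, C9, C3 and C6, with a trans double bond between C9 and C3, and with C6, a methylene, bonded to B8, a boron that carries two chlorines. In the cyanomethyl member the group on C9 is a methylene bearing a cyano group; in the 3-chlorophenyl member it is a benzene ring joined to C9 through one ring carbon, with a chlorine meta to that carbon. In both reactions B8-C9 forms and B8-C6 breaks, C3-C9 drops to a single bond and C6-C3 rises to a double bond. The varied group sits directly on C9, a reacting atom that gains the bond to B8. Each product has a stereocentre at C9, which carries hydrogen, B8, C3 and the varied group, and a terminal alkene between C3 and C6; the boron keeps both chlorines.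

The geometries come from B3LYP-D3(BJ)/def2-SVP for both levels; gaps of 1.0 kcal/mol or less are left uncalled; the barriers are given in electronic energy, in the gas phase; both members' barriers are counted from the reactant at its lowest located minimum. The cyanomethyl member's barrier stands at 27.1 kcal/mol and the 3-chlorophenyl member's at 28.7 kcal/mol at B3LYP/def2-SVP; the cyanomethyl member's is the lower by 1.6 kcal/mol. At B3LYP-D3(BJ)/def2-SVP one finds a barrier of 24.7 kcal/mol for the cyanomethyl member and of 26.0 kcal/mol for the 3-chlorophenyl member; between the two lies a gap of 1.3 kcal/mol, the cyanomethyl member being the lower. Set against B3LYP/def2-SVP, B3LYP-D3(BJ)/def2-SVP moves the cyanomethyl member's barrier by -2.4 kcal/mol and the 3-chlorophenyl member's by -2.7 kcal/mol; with its sign, as the 3-chlorophenyl member's barrier less the cyanomethyl member's, the gap reads +1.6 kcal/mol and then +1.3 kcal/mol: a move of 0.3 kcal/mol. Across 130 counted pairs of 95 reactions in this class, by size, the median move is 2.5 kcal/mol for a barrier and 0.6 kcal/mol for a gap, and eight gaps of ten move by 1.1 kcal/mol or less; where the gap is called at B3LYP/def2-SVP, in 90 pairs, the order holds at B3LYP-D3(BJ)/def2-SVP in 83, turns in none and is too close to call in 7; this pair is one of those counted. When a further pair of the class is taken up, the estimate of the gap at B3LYP-D3(BJ)/def2-SVP is the gap at B3LYP/def2-SVP, to within 1.1 kcal/mol in eight cases of ten; the barriers themselves move at least twice as far: 2.5 kcal/mol in the median against 0.6 kcal/mol; what is counted is what the change of level does to a pair's gap, not the error of either level. Here the gap moves by 0.3 kcal/mol, which is within the allowance of 1.1 kcal/mol; the pair's order holds: the cyanomethyl member has the lower barrier at B3LYP/def2-SVP and at B3LYP-D3(BJ)/def2-SVP.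

How often such an estimate holds was counted on some computed cases of the class; for further cases it may hold less often.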